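I begin with the bonds. In `c1ccc([N+:8](=[CH2:1])[O-:3])cc1.COCC[C:7]#[CH:9]>>COCC[C:7]1=[CH:9][CH2:1][N:8](c2ccccc2)[O:3]1`, two bonds have to be made: C1-C9 and O3-C7. C1 is the methylene end of `[CH2:1]=[N+:8]([O-:3])c1ccccc1`. O3 is its oxygen, with the negative formal charge, and N8 carries the positive one and the phenyl ring. C9 is the terminal carbon of `[CH:9]#[C:7]CCOC`. C7 is its inner alkyne carbon, and it bears the methoxyethyl chain. So C1 goes to C9, and O3 goes to C7. C1-N8 drops to a single bond. C9-C7 drops to a double bond.

The step drawn here, read from left to right, is a 1,3-dipolar cycloaddition of a nitrone to an alkyne.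

I count the ring of `COCC[C:7]1=[CH:9][CH2:1][N:8](c2ccccc2)[O:3]1`: C7, C9, C1, N8, O3, five atoms, and the formal charges are gone. The saddle point between the two sides was optimised at B3LYP-D3(BJ)/def2-SVP, and so were the minima on both sides. At that saddle point the reacting atoms form a ring of five atoms.

Now the open questions. How high is the barrier? What is the reaction energy? How far do those numbers differ from level to level?

The level is B3LYP-D3(BJ)/def2-SVP in the gas phase, the energies are given in electronic energy and a barrier is counted from the separated molecules, unless something else is named. I start at the geometry's own level. The calculation gives a barrier that comes to 4.9 kcal/mol above the separated molecules, in electronic energy at B3LYP-D3(BJ)/def2-SVP in the gas phase. For the step as a whole I get a reaction energy of -55.4 kcal/mol between the separate, relaxed molecules of the two sides, in electronic energy at B3LYP-D3(BJ)/def2-SVP in the gas phase.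

Now I keep the saddle point and the minima as they are. A single point on those structures gives this step a barrier that comes to 7.7 kcal/mol above the separated molecules, in electronic energy at PBE0-D3(BJ)/def2-TZVP//B3LYP-D3(BJ)/def2-SVP in the gas phase. For the two sides I get a reaction energy of -56.0 kcal/mol between the separate, relaxed molecules of the two sides, in electronic energy at PBE0-D3(BJ)/def2-TZVP//B3LYP-D3(BJ)/def2-SVP in the gas phase. From B3LYP-D3(BJ)/def2-SVP to PBE0-D3(BJ)/def2-TZVP//B3LYP-D3(BJ)/def2-SVP the barrier, counted from the separated molecules, rises by 2.8 kcal/mol; both barriers are in electronic energy in the gas phase.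

One more calculation remains. A final single point on the same structures puts the step at a barrier that comes to 10.5 kcal/mol above the separated molecules, in electronic energy at ωB97M-V/def2-TZVP//B3LYP-D3(BJ)/def2-SVP in the gas phase. Beside that barrier I write a reaction energy of -53.6 kcal/mol between the separate, relaxed molecules of the two sides, in electronic energy at ωB97M-V/def2-TZVP//B3LYP-D3(BJ)/def2-SVP in the gas phase. From B3LYP-D3(BJ)/def2-SVP to ωB97M-V/def2-TZVP//B3LYP-D3(BJ)/def2-SVP the barrier, counted from the separated molecules, rises by 5.6 kcal/mol; both barriers are in electronic energy in the gas phase.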